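In `C[Si](C)(C)[C:1]1=[CH:5][C:2](=O)[C@@H:9]1C#N>>C[Si](C)(C)/[C:1]([CH:5]=[C:2]=O)=[CH:9]/C#N` the one bond that has to break is C2-C9, the ring bond joining the carbonyl carbon to the carbon that carries the cyano group. No bond has to be made between atoms that were apart. The rest is a reshuffle of bonds already there. C2-C5 rises to a double bond. C1-C9 rises to a double bond. C5-C1 drops to a single bond.

I like to walk round the starting material atom by atom. It is a cyclobutenone, a four-membered ring. C1 and C5 are the alkene carbons, C2 is the carbonyl carbon and C9 is the saturated ring carbon. C1 carries the trimethylsilyl group, C5 carries one hydrogen, and C9 carries one hydrogen and the cyano group. C9 is a stereocentre as drawn.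

Now the product. Once C2-C9 is lost, the ring is gone, and an open chain runs from C9 through C1 and C5 to C2 and on to the oxygen. C2 ends up doubly bonded to both C5 and the oxygen, which makes that end of the chain a ketene. C9 is now an alkene carbon, and its stereocentre is gone. The oxygen stays on C2, the cyano group stays on C9, and the trimethylsilyl group stays on C1: none of those three attachments is touched. Nothing comes in and nothing leaves, so the step is an isomerisation, a ring opened into a chain.

Energies are electronic, at B3LYP-D3(BJ)/def2-SVP; the barrier is counted from the minimum at the reactant end of the path; each number in a solvent rests on single points at the gas-phase geometries and is set against the gas phase; 0.5 kcal/mol or less counts as about the same. The calculation finds a barrier of 23.0 kcal/mol in the gas phase for this ring opening. In acetonitrile the conductor-like model lowers the barrier by 0.9 kcal/mol and SMD lowers it by 0.5 kcal/mol: the second counts as about the same as in the gas phase. In toluene the conductor-like model lowers the barrier by 0.5 kcal/mol and SMD leaves it unchanged to the tenth of a kcal/mol: both count as about the same as in the gas phase. Between the two solvents in the conductor-like model the barrier differs by 0.4 kcal/mol, which counts as about the same. By charge is meant the IAO charge. The labelled atoms are C1, C2, C5 and C9, the ring carbons of the reactant as drawn, and the bonds that change at them are C2-C9, which breaks, C2-C5 and C1-C9, which rise to double bonds, and C5-C1, which drops to a single bond. Signs aside, the labelled atoms bear 0.11 e more charge at the transition state than at the reactant end of the path. In every 100 steps computed alike whose labelled atoms bear over 0.10 e more charge, signs aside, at the transition state, acetonitrile in the conductor-like model lowers the barrier in 64, raises it in 16 and leaves it about the same in 20: this step belongs to the 64 with the lower barrier; in SMD acetonitrile leaves this step's barrier about the same.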